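`C/[CH:5]=[C:6](/O)[C:7](=[O:2])[N:8](C)N`

Student: How high is the barrier of this step, and how much does the number move when the level of theory changes?

Tutor: Begin with the bonds. N8-C5 forms and N8-C7 breaks. In the reactant `C/[CH:5]=[C:6](/O)[C:7](=[O:2])[N:8](C)N`, N8 is the nitrogen that carries a methyl group and an amino group, and it is bonded to the carbonyl carbon C7. C7 is joined to C6, which bears the hydroxyl group, and C6 is double-bonded to C5, the carbon with the methyl group. In the product `C[C@@H:5]([C:6](O)=[C:7]=[O:2])[N:8](C)N`, N8 stands on C5. So the nitrogen group moves from one end of the three-carbon chain C7, C6, C5 to the other end.

Now read what that does to the carbon chain. C6-C5 drops to a single bond, and C7-C6 rises to a double bond. C7 keeps its double bond to O2, so in the product C7 holds two double bonds, one to each neighbour. At the saddle point the reacting atoms N8, C7, C6 and C5 form a ring of four atoms.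

That leaves the open questions. How high is the saddle point above the reactant minimum? What do the other functionals give on the same set of optimised structures? And how does each number stand against the one from the geometry's own level?

Before any energy we need a convention: the level is B3LYP-D3(BJ)/def2-SVP in the gas phase and the energies are given in electronic energy, unless something else is named; a barrier is counted from the minimum at the reactant end of the path.

On that footing the calculation gives a barrier of 65.5 kcal/mol in electronic energy above the minimum at the reactant end of the path at B3LYP-D3(BJ)/def2-SVP in the gas phase. The other levels are single points on those optimised structures, and I take them one functional after another. With the dispersion term left out, the calculation gives a barrier of 66.1 kcal/mol in electronic energy above the minimum at the reactant end of the path at B3LYP/def2-SVP//B3LYP-D3(BJ)/def2-SVP in the gas phase. The next functional gives a barrier of 67.6 kcal/mol in electronic energy above the minimum at the reactant end of the path at M06-2X/def2-TZVP//B3LYP-D3(BJ)/def2-SVP in the gas phase. The third gives a barrier of 66.1 kcal/mol in electronic energy above the minimum at the reactant end of the path at ωB97M-V/def2-TZVP//B3LYP-D3(BJ)/def2-SVP in the gas phase.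

The reaction energies get their own paragraph. At the geometry's own level the calculation gives a reaction energy of 36.9 kcal/mol in electronic energy between the minima at the two ends of the path at B3LYP-D3(BJ)/def2-SVP in the gas phase. In the same order of levels come a reaction energy of 37.0 kcal/mol in electronic energy between the minima at the two ends of the path at B3LYP/def2-SVP//B3LYP-D3(BJ)/def2-SVP in the gas phase, then a reaction energy of 33.4 kcal/mol in electronic energy between the minima at the two ends of the path at M06-2X/def2-TZVP//B3LYP-D3(BJ)/def2-SVP in the gas phase. The final one is a reaction energy of 32.9 kcal/mol in electronic energy between the minima at the two ends of the path at ωB97M-V/def2-TZVP//B3LYP-D3(BJ)/def2-SVP in the gas phase.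

Now the shifts of the barrier against the geometry's own level. As for the dispersion term, at B3LYP-D3(BJ)/def2-SVP, in electronic energy, the D3(BJ) dispersion term moves the barrier, counted from the minimum at the reactant end of the path, by 0.7 kcal/mol, which counts as about the same. For the second functional, going from B3LYP-D3(BJ)/def2-SVP to M06-2X/def2-TZVP//B3LYP-D3(BJ)/def2-SVP, in electronic energy in the gas phase, raises the barrier, counted from the minimum at the reactant end of the path, by 2.2 kcal/mol. For the third, going from B3LYP-D3(BJ)/def2-SVP to ωB97M-V/def2-TZVP//B3LYP-D3(BJ)/def2-SVP, in electronic energy in the gas phase, moves the barrier, counted from the minimum at the reactant end of the path, by 0.7 kcal/mol, which counts as about the same.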